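For `[F:1][C:6][F:8].Fc1ccccc1[C:2]#[C:4]C(F)(F)F>>Fc1ccccc1[C:2]1=[C:4](C(F)(F)F)[C@:6]1([F:1])[F:8]`, the bonds to be made are C6-C2 and C6-C4, and the drawing has none to be broken. As drawn, from left to right, this step is an addition of a singlet carbene to an alkyne (a cyclopropene forms). One reactant, `[F:1][C:6][F:8]`, is difluorocarbene: C6 carries F1 and F8 and has no further neighbour. The other, `Fc1ccccc1[C:2]#[C:4]C(F)(F)F`, is an internal alkyne with its triple bond between C2 and C4. On C2 sits a benzene ring whose own fluorine stands ortho to the alkyne. On C4 sits a trifluoromethyl group. Neither alkyne carbon bears a hydrogen, and the two carry different groups. The new bonds both end on C6, which lies in `Fc1ccccc1[C:2]1=[C:4](C(F)(F)F)[C:6]1([F:1])[F:8]` in a three-membered ring with C2 and C4. The carbene supplies one carbon to this ring and the alkyne supplies two. C2-C4, drawn triple in the alkyne, is drawn double in the ring. C6 has two neighbours in the carbene and four in the product, all of them joined by single bonds. C2 and C4 each have two neighbours in the alkyne and three in the product. Every atom of the two reactants appears in the product, and no side product is drawn. One level serves throughout, B3LYP-D3(BJ)/def2-SVP, and the energies are electronic; a barrier is counted from the separated molecules; the structures are the gas-phase ones throughout, and a solvent model is laid on them in single-point calculations. For this step the calculation gives a barrier of 5.7 kcal/mol in the gas phase and of 7.4 kcal/mol in a conductor-like polarizable continuum model of acetonitrile; that makes a shift of +1.7 kcal/mol. Across the 101 steps counted in this class, the barrier shifts by a median of +1.3 kcal/mol, in eight of ten steps by +0.9 kcal/mol to +1.7 kcal/mol; this step belongs to those counted and lies at the upper edge of that span. With a further step of the class in view, add 1.3 kcal/mol to its barrier in the gas phase to estimate the one in the conductor-like model of acetonitrile; that estimate has a margin of 0.4 kcal/mol (so far does the span reach from its median); the margin speaks of the shift alone and leaves open whether the continuum model is right. With this step's own numbers the rule reads 5.7 kcal/mol plus 1.3 kcal/mol, or 7.0 kcal/mol, and the calculation in the conductor-like model of acetonitrile has 7.4 kcal/mol; the gap, 0.4 kcal/mol, lies inside the margin; with nothing added the gap would be 1.7 kcal/mol. This step's gas-phase barrier is better taken from ωB97M-V/def2-TZVP, which on the same geometries gives 13.2 kcal/mol.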